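`C[C@H]1[C@@H](O)[CH2:2][C@H:9]1[OH:1]`

Which bonds change in the step below, and how far is its barrier corrected? The ring of atoms in which the bonds change, C2, C9, O1 and H1, has four atoms at the saddle point of this step: `C[C@H]1[C@@H](O)[CH2:2][C@H:9]1[OH:1]>>C[C@@H]([C@@H](O)[CH3:2])[CH:9]=[O:1]`. A carbon-hydrogen bond forms, a carbon-carbon bond breaks, a hydrogen-oxygen bond breaks and a carbon-oxygen single bond becomes a double bond: this pattern the step shares with the other members of its class, steps that start from one molecule, all from two public data sets, all recomputed at one level. Of a structure only the changing bonds, and which of them have an atom in common, decide on membership; 10 non-hydrogen atoms is the largest member's size.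

The reactant is a cyclobutane diol, a carbocycle of four carbons that carries two hydroxyl groups and one methyl group. C9 is a ring carbon: it bears one hydrogen and the hydroxyl oxygen O1, which carries H1, and it is bonded to C2 and to the ring carbon with the methyl group. C2 is the methylene carbon of the ring, with two hydrogens, and it lies between C9 and the ring carbon with the other hydroxyl group. The O1-H1 bond breaks and the new C2-H1 bond forms. In the same step C2-C9 breaks, which opens the carbocycle, and C9-O1 rises to a double bond. The product is an open-chain hydroxy aldehyde: C9 is now the aldehyde carbon, bearing O1 as its carbonyl oxygen and one hydrogen, and C2 is a terminal methyl carbon, with the former H1 as its third hydrogen.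

One level throughout, B3LYP-D3(BJ)/def2-SVP, geometries and harmonic frequencies included; 298.15 K, an ideal gas at 1 atm; in this class one molecule passes through the saddle point; each barrier is taken from the minimum at the reactant end of the path. A Gibbs free energy of activation adds to the electronic barrier the changes in zero-point energy, thermal enthalpy and, times minus the temperature, entropy. In free energy the barrier of this step reads 70.3 kcal/mol, in electronic energy 74.9 kcal/mol: they differ by the correction, -4.6 kcal/mol. 191 steps counted for the class: a median correction of -5.2 kcal/mol, four in five between -6.4 kcal/mol and -3.9 kcal/mol; this step's correction lies inside that range. With only the electronic barrier of a further step in hand: take off 5.2 kcal/mol, keep 1.3 kcal/mol as margin; at least four of five counted steps lay inside. The rule's answer for this step is 69.7 kcal/mol, the calculated barrier 70.3 kcal/mol; they part by 0.6 kcal/mol: inside the margin.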